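`N[C:3](=[O:5])[CH:6]=[CH2:9]`

One bond has to be made: C9-O5 forms. As drawn, nothing has to be cut outright; three bonds change their order around the new link. C6-C9 drops to a single bond, C3-C6 rises to a double bond, and C3-O5 drops to a single bond. The open-chain amide `N[C:3](=[O:5])[CH:6]=[CH2:9]` thus turns into `N[C:3]1=[CH:6][CH2:9][O:5]1`, in which O5, C3, C6 and C9 are the members of a ring as drawn. The amino group stays on C3 throughout and takes no part in the list of changing bonds.

What does the arrangement look like at the top of the path? At the saddle point the reacting atoms form a ring of four atoms: O5, C3, C6 and C9. The saddle point and the minima on both sides of it were optimised at B3LYP-D3(BJ)/def2-SVP in the gas phase. Every other level named below is a single point on those geometries.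

How is an energy to be read in what comes next? The convention is this: what follows is electronic energy at B3LYP-D3(BJ)/def2-SVP in the gas phase wherever nothing else is named, with each barrier counted from the minimum at the reactant end of the path.

Two things are open. How far does the barrier differ when the same structures are evaluated at another level? And what part of the number belongs to the dispersion term?

The dispersion term comes up before the change of level. For this ring closure, at B3LYP-D3(BJ)/def2-SVP, in electronic energy, the D3(BJ) dispersion term moves the barrier, counted from the minimum at the reactant end of the path, by 0.3 kcal/mol, which counts as about the same.

What does the step to the remaining level do? Here, in electronic energy in the gas phase, the change from B3LYP-D3(BJ)/def2-SVP to M06-2X/def2-TZVP//B3LYP-D3(BJ)/def2-SVP raises the barrier, counted from the minimum at the reactant end of the path, by 1.1 kcal/mol.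

With the shifts told, how high are the barriers themselves? For the closure of the carbon-oxygen link, the barrier in electronic energy above the minimum at the reactant end of the path in the gas phase, always with the saddle point and the minima on both sides as optimised at B3LYP-D3(BJ)/def2-SVP, comes to 61.1 kcal/mol at B3LYP-D3(BJ)/def2-SVP, 60.8 kcal/mol at B3LYP/def2-SVP and 62.2 kcal/mol at M06-2X/def2-TZVP.

What separates the two ends of the path? Between the open amide and the closed product, the geometry's own level yields a reaction energy in electronic energy between the minima at the two ends of the path at B3LYP-D3(BJ)/def2-SVP in the gas phase that comes to 40.9 kcal/mol. Leaving out the dispersion term, one finds a reaction energy in electronic energy between the minima at the two ends of the path at B3LYP/def2-SVP//B3LYP-D3(BJ)/def2-SVP in the gas phase that comes to 40.3 kcal/mol. The remaining single point returns a reaction energy in electronic energy between the minima at the two ends of the path at M06-2X/def2-TZVP//B3LYP-D3(BJ)/def2-SVP in the gas phase that comes to 37.0 kcal/mol.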